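In the step `C=[C:4]1C[C:1](O)=[C:6](C)[O:8]1>>C=[C:4]1C[C:1]1(O)[C:6](C)=[O:8]`, the reactant carries a hydroxyl group on C1, a methyl group on the neighbouring C6 and an exocyclic methylene group on C4. A carbon-carbon bond forms, a carbon-oxygen bond breaks, a carbon-oxygen single bond becomes a double bond and a carbon-carbon double bond becomes a single bond: this step and the other members of its class, steps that start from one molecule, taken from a public data set and computed anew, share this pattern of bonds. In the steps of one class the same bonds change and the same ones share an atom; the members have at most 10 non-hydrogen atoms. The reactant `C=[C:4]1C[C:1](O)=[C:6](C)[O:8]1` is a five-membered ring made up of C1, C6, O8, C4 and a ring methylene carbon. C1 and C6 share the ring's carbon-carbon double bond, and O8 links C6 to C4 as the only heteroatom of the ring. C1 and C4 are one ring carbon apart, with the ring methylene carbon standing between them. Across that gap the new bond C1-C4 forms, while C4-O8 breaks. C6-O8 rises to a double bond, and C1-C6 drops to a single bond. At the saddle point the reacting atoms C1, C4, O8 and C6 form a ring of four atoms. The product `C=[C:4]1C[C:1]1(O)[C:6](C)=[O:8]` has a new three-membered carbon ring of C1, C4 and the ring methylene carbon. C1 now bears an acetyl group made up of C6, its methyl group and O8 beside its hydroxyl group, and C4 bears no oxygen. Barriers from the minimum at the reactant end of the path, in electronic energy, in the gas phase, on geometries optimised at B3LYP-D3(BJ)/def2-SVP. This step's barrier reads 66.7 kcal/mol at B3LYP-D3(BJ)/def2-SVP and 71.2 kcal/mol at ωB97M-V/def2-TZVP, a move by +4.5 kcal/mol. Among the 82 steps of its class computed alike the median move is +1.4 kcal/mol; between -0.2 kcal/mol and +2.8 kcal/mol lie eight of ten: this step lies over the upper end of that span. Here the allowance outweighs the class's median move, +1.4 kcal/mol; what carries over to a next step computed alike is the barrier at B3LYP-D3(BJ)/def2-SVP plus the class's median, with an allowance of 1.6 kcal/mol, as an estimate of the barrier at ωB97M-V/def2-TZVP: the sum lay that near in eight of ten or more of the steps counted. This step's own barriers, 66.7 kcal/mol at B3LYP-D3(BJ)/def2-SVP and 71.2 kcal/mol at ωB97M-V/def2-TZVP, differ by 4.5 kcal/mol; the sum with the median, 68.1 kcal/mol, is 3.1 kcal/mol off, outside the allowance. This step is one of the 82 steps counted.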